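Start with the groups on the reacting atoms. In `COC(=O)[N-:6][N+:5](C)=[CH2:2]`, C2 is a bare methylene end, double-bonded to N5. N5 carries a methyl group and a formal positive charge, and its neighbour N6 carries a formal negative charge and a methoxycarbonyl group. In `C[C:9]#[C:3]c1ccoc1`, the two alkyne carbons differ: C3 bears a furan ring and C9 bears a methyl group.

The step as drawn: `COC(=O)[N-:6][N+:5](C)=[CH2:2].C[C:9]#[C:3]c1ccoc1>>COC(=O)[N:6]1[N:5](C)[CH2:2][C:3](c2ccoc2)=[C:9]1C`.

The step drawn here, read from left to right, is a 1,3-dipolar cycloaddition of an azomethine imine to an alkyne.

Reading the product off the drawing: C2-C3 forms, N6-C9 forms, and a five-membered ring closes through N6, N5, C2, C3 and C9. So the methylene end joins the carbon with the furan ring, and N6 joins the carbon with the methyl group. C2-N5 drops to a single bond. C3-C9, drawn triple on the left, stands double on the right. Both formal charges are gone in the product.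

Now the energies. The saddle point and the minima on both sides were optimised at B3LYP-D3(BJ)/def2-SVP, and every other level here is a single point on those geometries. Open questions for later me: how high is the climb to this saddle point at the geometry's own level, what do the two single-point levels give for it, and how far apart do the numbers sit?

Convention for these notes: unless the sentence names something else, read every energy as electronic energy at B3LYP-D3(BJ)/def2-SVP in the gas phase and every barrier as measured from the separated molecules.

At the geometry's own level, the calculation finds a barrier of 3.6 kcal/mol above the separated molecules, in electronic energy at B3LYP-D3(BJ)/def2-SVP in the gas phase. For the whole step, the same level has a reaction energy that comes to -66.4 kcal/mol between the separate, relaxed molecules of the two sides, in electronic energy at B3LYP-D3(BJ)/def2-SVP in the gas phase.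

Next up is PBE0-D3(BJ)/def2-SVP, which keeps the basis set of the geometry's own level and changes the method. Its single points give a barrier of 2.6 kcal/mol above the separated molecules, in electronic energy at PBE0-D3(BJ)/def2-SVP//B3LYP-D3(BJ)/def2-SVP in the gas phase. Between the two sides of the step, they give a reaction energy that comes to -75.4 kcal/mol between the separate, relaxed molecules of the two sides, in electronic energy at PBE0-D3(BJ)/def2-SVP//B3LYP-D3(BJ)/def2-SVP in the gas phase. Now the shift for this barrier: from B3LYP-D3(BJ)/def2-SVP to PBE0-D3(BJ)/def2-SVP//B3LYP-D3(BJ)/def2-SVP the barrier, counted from the separated molecules, moves by 1.0 kcal/mol: the two values count as about the same; both barriers are in electronic energy in the gas phase.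

The remaining single points differ from the geometry's own level in method and in basis set, and their computed climb is a barrier of 7.8 kcal/mol above the separated molecules, in electronic energy at M06-2X/6-311+G(d,p)//B3LYP-D3(BJ)/def2-SVP in the gas phase. The two sides of the step stand apart by a reaction energy that comes to -63.9 kcal/mol between the separate, relaxed molecules of the two sides, in electronic energy at M06-2X/6-311+G(d,p)//B3LYP-D3(BJ)/def2-SVP in the gas phase. And for the shift at this level, from B3LYP-D3(BJ)/def2-SVP to M06-2X/6-311+G(d,p)//B3LYP-D3(BJ)/def2-SVP the barrier, counted from the separated molecules, rises by 4.2 kcal/mol; both barriers are in electronic energy in the gas phase.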